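The trifluoromethyl member is drawn as `Clc1ccc(/[CH:5]=[S+:3]/[O-:1])cc1.FC(F)(F)[C:9]#[CH:4]>>FC(F)(F)[C:9]1=[CH:4][O:1][S:3][C@@H:5]1c1ccc(Cl)cc1`, and the 3-furyl member as `Clc1ccc(/[CH:5]=[S+:3]/[O-:1])cc1.c1cc([C:9]#[CH:4])co1>>Clc1ccc([C@@H:5]2[S:3][O:1][CH:4]=[C:9]2c2ccoc2)cc1`.

Read from left to right, both reactions drawn here are of one class: each is a 1,3-dipolar cycloaddition of a sulfine (a thiocarbonyl oxide) to an alkyne.

The single change between the two structures is the group on C9 of the alkyne: a carbon bearing three fluorines in the trifluoromethyl member, and in the 3-furyl member a furan ring of four carbons and one oxygen, attached through the ring carbon two bonds from that oxygen. The sulfine is the same molecule in both reactions. Its carbon C5 carries one hydrogen and a para-chlorophenyl ring and is double-bonded to S3, and S3 carries O1; the drawing places a formal positive charge on S3 and a formal negative charge on O1. The alkyne is terminal: C4 carries a hydrogen, and a triple bond joins C4 and C9. In each reaction two bonds form, C5-C9 and O1-C4, and a ring closes through O1, S3, C5, C9 and C4. No bond is drawn as breaking. C5-S3 drops to a single bond, and C9-C4 is drawn as a double bond in the product. The changed group sits directly on C9, an atom that gains a bond, at the alkyne end that meets C5; C4, the other end, meets O1. Each product is a neutral five-membered ring in which C5 is a stereocentre bearing its hydrogen and the chlorophenyl ring, and the ring double bond carries the varied group on C9.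

The zero of both barriers is the separated molecules; all barriers here are electronic energies in the gas phase; the geometries come from B3LYP-D3(BJ)/def2-SVP for both levels; which barrier is the lower is said only for gaps over 1.0 kcal/mol. At M06-2X/def2-TZVP the barrier is 15.4 kcal/mol for the trifluoromethyl member and 20.6 kcal/mol for the 3-furyl member: the trifluoromethyl member has the lower barrier, by 5.2 kcal/mol. At ωB97M-V/def2-TZVP the calculation gives 14.4 kcal/mol for the trifluoromethyl member and 20.1 kcal/mol for the 3-furyl member; between the two lies a gap of 5.7 kcal/mol, the trifluoromethyl member being the lower. Set against M06-2X/def2-TZVP, ωB97M-V/def2-TZVP moves the trifluoromethyl member's barrier by -1.0 kcal/mol and the 3-furyl member's by -0.5 kcal/mol; taken as the 3-furyl member's barrier less the trifluoromethyl member's, the gap is +5.2 kcal/mol at M06-2X/def2-TZVP and +5.7 kcal/mol at ωB97M-V/def2-TZVP, a move of 0.5 kcal/mol. For the 566 pairs counted in this class, which 461 reactions make up, a barrier's move has a median size of 0.6 kcal/mol, a gap's move one of 0.2 kcal/mol, and eight of ten gaps move by no more than 0.5 kcal/mol; the order that is called at M06-2X/def2-TZVP, in 259 pairs, stands at ωB97M-V/def2-TZVP in 251, is turned round in none and is too close to call in 8; this pair is one of those counted. Should a further pair of this class come up, take the gap at M06-2X/def2-TZVP as the estimate of the gap at ωB97M-V/def2-TZVP, usually to within 0.5 kcal/mol; against a gap's 0.2 kcal/mol, a barrier's own median move is 0.6 kcal/mol: twice as much or more; these numbers are on the change of level alone, not on how true either level is. With 0.5 kcal/mol, the move of this pair's gap lies within the allowance of 0.5 kcal/mol; and the order stands: the lower barrier is the trifluoromethyl member's at M06-2X/def2-TZVP and at ωB97M-V/def2-TZVP.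

How often such an estimate holds was counted on some computed cases of the class; for further cases it may hold less often.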